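Look at what the two paths share before you look at where they part. You start from the same pair of molecules, the azide `C=CC[N:2]=[N+:4]=[N-:7]` and the sulfone `CS(=O)(=O)[C:6](C)=[CH2:5]`. In the azide, N2 carries the allyl group, N4 is the middle nitrogen and N7 is the terminal nitrogen. In the sulfone, C5 is the bare methylene end of the double bond, and C6 carries the methyl group and the sulfonyl group. Each path joins the two end nitrogens of the azide to the two carbons of that double bond, so each closes a ring of five atoms in one step. On both, C5-C6 drops to a single bond, and so does N2-N4.

Where is the fork, then? It lies in which carbon meets which nitrogen. One path goes by the name substituted carbon at terminal nitrogen, drawn as `C=CC[N:2]=[N+:4]=[N-:7].CS(=O)(=O)[C:6](C)=[CH2:5]>>C=CC[N:2]1[N:4]=[N:7][C@:6](C)(S(C)(=O)=O)[CH2:5]1`. Here N2-C5 and N7-C6 form. The other goes by the name substituted carbon at substituted nitrogen, drawn as `C=CC[N:2]=[N+:4]=[N-:7].CS(=O)(=O)[C:6](C)=[CH2:5]>>C=CC[N:2]1[N:4]=[N:7][CH2:5][C@:6]1(C)S(C)(=O)=O`. Here N2-C6 and N7-C5 form. You can see the difference in the products. In `C=CC[N:2]1[CH2:5][C@@:6](C)(S(C)(=O)=O)[N:7]=[N:4]1`, C6 with its methyl and sulfonyl groups is bonded to N7, while in `C=CC[N:2]1[N:4]=[N:7][CH2:5][C@:6]1(C)S(C)(=O)=O` it is bonded to N2, the nitrogen with the allyl group.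

So what is open? How long are the forming bonds at each transition state? How high is each barrier? Does either path have the lower one?

Now walk along each path. The optimised structure shows 2.11 Å for N2-C5 and 2.24 Å for N7-C6 at the transition state of the substituted carbon at terminal nitrogen path. Compare the pair, and N7-C6 at the transition state of the substituted carbon at terminal nitrogen path, 2.24 Å, is longer than N2-C5, 2.11 Å. Before you ask how far these bonds have come, note that bond orders are Wiberg bond orders in the IAO basis, at B3LYP-D3(BJ)/def2-SVP. What do you find? The two forming bonds have made 33% of their change in bond order on average at the transition state of the substituted carbon at terminal nitrogen path.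

Turn to the rival, whose saddle point has 2.13 Å for N2-C6 and 2.02 Å for N7-C5 at the transition state of the substituted carbon at substituted nitrogen path. Here the pair reads differently: N7-C5 at the transition state of the substituted carbon at substituted nitrogen path, 2.02 Å, is shorter than N2-C6, 2.13 Å. And the progress? The two forming bonds have made 39% of their change in bond order on average at the transition state of the substituted carbon at substituted nitrogen path.

Next come the energies, and you need their convention: unless something else is named, barriers are counted from the separated molecules and given in electronic energy, in the gas phase, at ωB97M-V/def2-TZVP//B3LYP-D3(BJ)/def2-SVP. How high are the two barriers, then? In the calculation, the barrier in electronic energy above the separated molecules at ωB97M-V/def2-TZVP//B3LYP-D3(BJ)/def2-SVP in the gas phase on the substituted carbon at terminal nitrogen path, 16.0 kcal/mol, and that on the substituted carbon at substituted nitrogen path, 16.2 kcal/mol, are about the same.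

What separates them? The barrier in electronic energy above the separated molecules at ωB97M-V/def2-TZVP//B3LYP-D3(BJ)/def2-SVP in the gas phase of the substituted carbon at substituted nitrogen path and that of the substituted carbon at terminal nitrogen path lie 0.2 kcal/mol apart, which counts as about the same. That brings you to the verdict: the substituted carbon at terminal nitrogen path and the substituted carbon at substituted nitrogen path lie too close to name a winner.

Now you can ask what sets the two transition states apart. Where do they stand on their paths? The transition state is early in both paths. How evenly do the forming bonds move on each path? The synchronicity at the transition state of the substituted carbon at terminal nitrogen path, 0.92, and that at the transition state of the substituted carbon at substituted nitrogen path, 0.88, are about the same.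

And the two ends of the reaction, the separate molecules and each ring? The reaction energy in electronic energy between the separate, relaxed molecules of the two sides at ωB97M-V/def2-TZVP//B3LYP-D3(BJ)/def2-SVP in the gas phase on the substituted carbon at substituted nitrogen path, -32.8 kcal/mol, is higher than that on the substituted carbon at terminal nitrogen path, -34.1 kcal/mol.

Finally, look at the two barriers once again: the barrier in electronic energy above the separated molecules at B3LYP-D3(BJ)/def2-SVP in the gas phase on the substituted carbon at terminal nitrogen path, 7.3 kcal/mol, and that on the substituted carbon at substituted nitrogen path, 7.3 kcal/mol, are about the same.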